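`COC(=O)[c:9]1[n:4][n:7][cH:10][n:2][n:8]1.CC[C:11]#[C:6]C`

The methyl ester group sits on C9 of `COC(=O)[c:9]1[n:4][n:7][cH:10][n:2][n:8]1`, a six-membered ring of four nitrogens and two carbons, and the sole substituent on the opposite carbon, C10, is a hydrogen. In `CC[C:11]#[C:6]C` the triple bond runs between C11, which carries an ethyl group, and C6, which carries a methyl group. The step as drawn is `COC(=O)[c:9]1[n:4][n:7][cH:10][n:2][n:8]1.CC[C:11]#[C:6]C>>CC[C:11]1=[C:6](C)[C@@H:10]2[N:7]=[N:4][C@@:9]1(C(=O)OC)[N:8]=[N:2]2`. As drawn, from left to right, this step is a Diels-Alder reaction of an azine with an alkyne. Within the ring, C9 is joined to N4 and N8, C10 is joined to N7 and N2, and the nitrogen pairs N4-N7 and N8-N2 link the two carbons. Two bonds form: C9-C11 forms between the ring carbon with the ester group and the alkyne carbon with the ethyl group, and C10-C6 forms between the ring carbon with the hydrogen and the alkyne carbon with the methyl group. C11-C6, a triple bond in the alkyne, drops to a double bond. C9-N4, C9-N8, N7-C10 and N2-C10 drop to single bonds, while N4-N7 and N8-N2 rise to double bonds. The product is bicyclic, with C9 and C10 as bridgeheads and three bridges of two atoms each: N4-N7, N8-N2 and C11-C6. Every ring of the product as drawn has six members. C9 and C10 are drawn with a defined configuration. Nothing was optimised in a solvent model: the gas-phase geometries are kept, and the energy in such a model is computed on them as they are; all barriers rest on electronic energies from B3LYP-D3(BJ)/def2-SVP; every barrier is taken from the separated molecules. For this step a barrier of 9.7 kcal/mol in a conductor-like polarizable continuum model of acetonitrile stands beside one of 12.7 kcal/mol in the SMD (solvation model based on density) continuum model of acetonitrile; the shift with the change of model is +3.0 kcal/mol. Taking the 57 counted steps of the class together, a median shift of +2.0 kcal/mol is found, and a span of +1.4 kcal/mol to +2.5 kcal/mol for eight of ten; this step is one of the counted; it lies above that span. When a further step of the class is taken up, the barrier in the SMD model of acetonitrile is estimated as the one in the conductor-like model of acetonitrile plus 2.0 kcal/mol, in most cases within 0.6 kcal/mol, the farthest that the span runs from its median; that margin is on the change of model alone. For the step at hand, 9.7 kcal/mol plus 2.0 kcal/mol gives 11.7 kcal/mol; the calculation in the SMD model of acetonitrile gives 12.7 kcal/mol; the two lie 1.0 kcal/mol apart, outside the margin; the barrier in the conductor-like model of acetonitrile, left as it is, lies 3.0 kcal/mol from the value computed in the SMD model of acetonitrile.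

How often such an estimate holds was counted on some computed cases of the class; for further cases it may hold less often.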